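`C[Si](C)(C)[O:8][C:3][CH3:4]`

The bonds that change are H4-C3, which forms, and H4-C4, which breaks, in `C[Si](C)(C)[O:8][C:3][CH3:4]>>C[Si](C)(C)[O:8][CH:3]=[CH2:4]`. I read the left side as `[CH3:4][C:3][O:8][Si](C)(C)C`. C3 carries two neighbours, C4 and O8, and no hydrogen. C4 carries three hydrogens, and H4 is one of them. O8 links C3 to a silicon with three methyl groups. On the right stands `[CH2:4]=[CH:3][O:8][Si](C)(C)C`. There the former H4 is bonded to C3, and C4-C3 rises to a double bond. The step drawn here, read from left to right, is a 1,2-shift of hydrogen in a singlet carbene.

Now the questions. How high is the barrier of this step? Which barrier do I mean? One saddle point can carry several numbers, all correct. What does each kind of energy make of it? What do other levels give on the same geometries? What does a solvent continuum do to it?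

I start by fixing my terms. Unless something else is named, an energy here is an electronic energy at ωB97M-V/def2-TZVP on geometries from B3LYP-D3(BJ)/def2-SVP in the gas phase, and a barrier is counted from the reactant at its lowest located minimum. From there I take the bare number: the calculation gives the step a 22.4 kcal/mol barrier in electronic energy above the reactant at its lowest located minimum at ωB97M-V/def2-TZVP//B3LYP-D3(BJ)/def2-SVP in the gas phase.

I walk through the kinds of energy one at a time, on that same saddle point. Zero-point energy comes in, and the step shows a 20.5 kcal/mol barrier in electronic energy with zero-point energy above the reactant at its lowest located minimum at ωB97M-V/def2-TZVP//B3LYP-D3(BJ)/def2-SVP in the gas phase. I make the same move on the level of the geometries: going from electronic energy to electronic energy with zero-point energy at B3LYP-D3(BJ)/def2-SVP in the gas phase lowers the barrier, counted from the reactant at its lowest located minimum, by 1.9 kcal/mol. I go on to enthalpy and note a 20.1 kcal/mol barrier in enthalpy above the reactant at its lowest located minimum at ωB97M-V/def2-TZVP//B3LYP-D3(BJ)/def2-SVP in the gas phase. Free energy is next, and the harmonic treatment yields a 21.4 kcal/mol barrier in free energy (harmonic, 1 atm) above the reactant at its lowest located minimum at ωB97M-V/def2-TZVP//B3LYP-D3(BJ)/def2-SVP in the gas phase. I change the treatment of the low modes and write down a 21.0 kcal/mol barrier in free energy (low modes after Grimme, 1 atm) above the reactant at its lowest located minimum at ωB97M-V/def2-TZVP//B3LYP-D3(BJ)/def2-SVP in the gas phase.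

One term remains. The standard state of a dissolved species is the reference concentration at which its free energy is quoted. I switch to that reference and write down a 21.4 kcal/mol barrier in free energy (harmonic, 1 M) above the reactant at its lowest located minimum at ωB97M-V/def2-TZVP//B3LYP-D3(BJ)/def2-SVP in the gas phase. With the low modes treated as before, the step has a 21.0 kcal/mol barrier in free energy (low modes after Grimme, 1 M) above the reactant at its lowest located minimum at ωB97M-V/def2-TZVP//B3LYP-D3(BJ)/def2-SVP in the gas phase.

Now I hold the geometries still and change the level. Keeping the structures of the saddle point and of the minima on both sides as B3LYP-D3(BJ)/def2-SVP gave them, the barrier in electronic energy above the reactant at its lowest located minimum in the gas phase is 21.9 kcal/mol at B3LYP-D3(BJ)/def2-SVP, 24.7 kcal/mol at B3LYP/6-31G(d), 22.0 kcal/mol at ωB97X-D/def2-SVP, 22.5 kcal/mol at ωB97X-D/def2-TZVP and 22.4 kcal/mol at ωB97M-V/def2-TZVP. I set each one against the level of the geometries. Set against B3LYP-D3(BJ)/def2-SVP, B3LYP/6-31G(d)//B3LYP-D3(BJ)/def2-SVP raises the barrier, counted from the reactant at its lowest located minimum, by 2.7 kcal/mol, both in electronic energy in the gas phase. Then the first of the range-separated pair, on the small basis: set against B3LYP-D3(BJ)/def2-SVP, ωB97X-D/def2-SVP//B3LYP-D3(BJ)/def2-SVP moves the barrier, counted from the reactant at its lowest located minimum, by 0.1 kcal/mol, which counts as about the same, both in electronic energy in the gas phase. Then the same functional on the large basis: set against B3LYP-D3(BJ)/def2-SVP, ωB97X-D/def2-TZVP//B3LYP-D3(BJ)/def2-SVP moves the barrier, counted from the reactant at its lowest located minimum, by 0.6 kcal/mol, which counts as about the same, both in electronic energy in the gas phase.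

The medium comes last, with two solvents in two continuum models each. I begin with acetonitrile: going from the gas phase to a conductor-like polarizable continuum model of acetonitrile at B3LYP-D3(BJ)/def2-SVP, in electronic energy, moves the barrier, counted from the reactant at its lowest located minimum, by 0.3 kcal/mol, which counts as about the same. I take its other model: going from the gas phase to the SMD (solvation model based on density) continuum model of acetonitrile at B3LYP-D3(BJ)/def2-SVP, in electronic energy, moves the barrier, counted from the reactant at its lowest located minimum, by 0.1 kcal/mol, which counts as about the same. I turn to toluene: going from the gas phase to a conductor-like polarizable continuum model of toluene at B3LYP-D3(BJ)/def2-SVP, in electronic energy, moves the barrier, counted from the reactant at its lowest located minimum, by 0.3 kcal/mol, which counts as about the same. I close the solvents with its other model: going from the gas phase to the SMD (solvation model based on density) continuum model of toluene at B3LYP-D3(BJ)/def2-SVP, in electronic energy, moves the barrier, counted from the reactant at its lowest located minimum, by 0.0 kcal/mol, which counts as about the same.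

Where does the step lead? The path shows a -49.1 kcal/mol reaction energy in electronic energy between the minima at the two ends of the path at ωB97M-V/def2-TZVP//B3LYP-D3(BJ)/def2-SVP in the gas phase. The step has a -51.6 kcal/mol reaction energy in electronic energy between the minima at the two ends of the path at B3LYP-D3(BJ)/def2-SVP in the gas phase.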